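Note to self on this step, as drawn: `FC(F)[C:4]#[N+:1][S-:2].C[C:5](C)=[CH:8]c1ccco1>>C[C:5]1(C)[S:2][N:1]=[C:4](C(F)F)[C@@H:8]1c1ccco1`. Groups first. C4 sits between the difluoromethyl group and N1, and N1 carries S2 at the end of the chain. N1 has a formal plus charge and S2 a formal minus charge. On the other molecule, C5 carries two methyl groups, C8 carries one hydrogen and the furan ring, and C5 and C8 share the double bond.

The step drawn here, read from left to right, is a 1,3-dipolar cycloaddition of a nitrile sulfide to an alkene.

Partner A is `FC(F)[C:4]#[N+:1][S-:2]`, which bears N1, S2 and C4, and partner B is `C[C:5](C)=[CH:8]c1ccco1`, which bears C5 and C8.

Two bonds form, C4-C8 and S2-C5. C8-C5 drops to a single bond and C4-N1 to a double bond. The product has a five-membered ring.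

Now for what one would make of this from the structures alone. The forecaster reasoned that the difluoromethyl group would make C4 electrophilic. It reasoned that the two methyl groups on C5 and the furyl ring on C8 would enrich C8 and make it the nucleophilic carbon, which is probably mistaken, since the furyl ring donates mainly to the far carbon, C5, and so opposes the methyl groups. The forecaster concluded that C8 donating into C4 would be the leading interaction, and that C4-C8 should be further along than S2-C5 at the transition state. It thought S2-C5 should stay long because it would form at a fully substituted carbon with a large, soft sulfur. The forecaster expected a reactive dipole and what it took to be a good match between C4 and C8 to keep the barrier down.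

On to the saddle point, whose optimised structure has 2.20 Å for C4-C8 and 2.83 Å for S2-C5 at the transition state. The forecast of 2.15 Å for C4-C8 is 0.05 Å shorter than the calculated value and counts as a hit. For the sulfur end, the forecast of 2.62 Å for S2-C5 is 0.21 Å shorter than the calculated value.

How far has each bond come? Bond orders are Wiberg bond orders in the IAO basis and charges are IAO charges, at B3LYP-D3(BJ)/def2-SVP. C4-C8 has covered 30% of the way to its product bond order at the transition state, and S2-C5 has covered 25% of the way to its product bond order. On the relative progress of the two, the blind forecast that C4-C8 would be further along than S2-C5 at the transition state stays open: the calculation does not settle it. On average the two forming bonds stand at 28% of their change in bond order at the transition state. The saddle point is early, and the path has a single stage.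

Which partner gives electrons at this point? Partner B has given up 0.05 e of charge at the transition state, and partner A has taken up 0.05 e of charge at the transition state.

Energies next. Energies are given in electronic energy at ωB97M-V/def2-TZVP//B3LYP-D3(BJ)/def2-SVP in the gas phase, unless something else is named, and a barrier is counted from the separated molecules. What does it cost to bend each partner into shape? The electronic distortion energy of partner B at B3LYP-D3(BJ)/def2-SVP in the gas phase, 8.3 kcal/mol, is smaller than that of partner A, 15.3 kcal/mol. The 15.3 kcal/mol of electronic energy to distort partner A, the 8.3 kcal/mol of electronic energy to distort partner B and the electronic interaction energy of -20.5 kcal/mol between them add up to the barrier of 3.1 kcal/mol in electronic energy above the separated molecules at B3LYP-D3(BJ)/def2-SVP in the gas phase.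

Then the height of the climb across the functionals. Keeping the structures of the saddle point and of the minima on both sides as B3LYP-D3(BJ)/def2-SVP gave them, the barrier in electronic energy above the separated molecules in the gas phase is 3.1 kcal/mol at B3LYP-D3(BJ)/def2-SVP, 9.3 kcal/mol at M06-2X/def2-TZVP, 6.1 kcal/mol at PBE0-D3(BJ)/def2-TZVP, 10.3 kcal/mol at ωB97X-D/def2-TZVP and 7.5 kcal/mol at ωB97M-V/def2-TZVP. As for that height, the blind forecast of 12.5 kcal/mol for the barrier in electronic energy above the separated molecules at ωB97M-V/def2-TZVP//B3LYP-D3(BJ)/def2-SVP in the gas phase lies 5.0 kcal/mol over the calculated value.

Where does the step end? Past the saddle point comes a -58.4 kcal/mol reaction energy in electronic energy between the separate, relaxed molecules of the two sides at ωB97M-V/def2-TZVP//B3LYP-D3(BJ)/def2-SVP in the gas phase.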